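`CC/C(C)=C1/OC(=O)N(c2cc[c:6]([I:1])cc2)C1=O.[Cu:4]<-1(<-[NH:5](CC[NH]1C)C)[N:2]1C(CCC1)=[O:3]`

A: The organic partner is an aryl iodide, with I1 on C6 of a benzene ring. The para carbon of that ring carries the nitrogen of a five-membered ring, which holds an oxygen, carbonyl groups and a butylidene side chain. Here is the step: `CC/C(C)=C1/OC(=O)N(c2cc[c:6]([I:1])cc2)C1=O.[Cu:4]<-1(<-[NH:5](CC[NH]1C)C)[N:2]1C(CCC1)=[O:3]>>[Cu:4]<-1(<-[NH](CC[NH:5]1C)C)([c:6]1ccc(N2C(/C(=C(/C)CC)OC2=O)=O)cc1)([N:2]1C(CCC1)=[O:3])[I:1]`

B: Where is this iodide held at the start?

A: At the start the two molecules lie together as a single complex. At the start the aryl halide lies beside the complex and is not bound to Cu4, so the barrier holds its whole approach.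

B: What kind of event is this?

A: In kind, the step is an oxidative addition of an aryl halide to a neutral copper complex.

B: Which atoms take part?

A: In the drawing Cu4-C6 and Cu4-I1 form, and C6-I1 breaks.

B: And the source of the figures?

A: The neural network potential OrbMol v2 gave energies and structures.

B: What sits on the metal?

A: At the start Cu4 holds dimethylethylenediamine and a deprotonated pyrrolidinone. N2 is the ring nitrogen of that five-membered lactam, and O3 is its carbonyl oxygen. H5 sits on an amine nitrogen of the diamine, and that nitrogen also carries a methyl group.

B: Which electronic state did the complex carry?

A: The complex was taken as a singlet throughout.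

B: Where does this step sit in the whole cycle?

A: This is one step of the cycle, from a complex taken as already formed.

B: How far does C6-I1 stretch?

A: C6-I1 is 2.09 Å before the step, 2.38 Å at the saddle point and 2.93 Å after the step.

B: And the new contacts on Cu4?

A: Cu4-C6 goes from 2.06 Å at the saddle point to 1.91 Å after the step. At the transition state Cu4-I1 is 2.52 Å, after the step 2.48 Å.

B: What happens at the metal corner?

A: At the transition state the angle C6-Cu4-I1 is 62°, after the step 83°. The angle N2-Cu4-C6 is 96° at the transition state and 87° after the step. At the saddle point Cu4-N2 is 2.00 Å, after the step 1.94 Å.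

B: Does H5 reach O3 of the lactam?

A: Before the step the distance H5···O3 is 3.3 Å, at the transition state 1.8 Å, after the step 1.8 Å.

B: Now the energies.

A: OrbMol v2 approximates ωB97M-V/def2-TZVPD, and a small network taught at that level on like steps corrected its electronic energies.

B: Is zero-point energy included?

A: The electronic energies hold no zero-point energy.

B: On what footing do we read them?

A: Energies are gas-phase electronic energy, counted from the starting minimum.

B: What does the climb cost?

A: The saddle point stands at a barrier of 16.7 kcal/mol.

B: And that starting point?

A: The start is one located arrangement of the partners, in one conformer, which need not be the lowest.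

B: Where does the step end?

A: The second minimum sits 13.0 kcal/mol above the first. From there the saddle point takes 3.7 kcal/mol for the reverse step. At the end of this step one nitrogen of the chelating ligand is held only loosely by copper.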